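We begin at the reactant end of the path, where every bond is as drawn, and we put the whole reaction on the board: `C/[N+:9]([O-:5])=[CH:8]/C1CC1.CO[CH:2]=[CH2:4]>>CO[C@@H:2]1[C@H:8](C2CC2)[N:9](C)[O:5][CH2:4]1`.

As drawn, from left to right, this step is a 1,3-dipolar cycloaddition of a nitrone to an alkene.

Let us take the left side apart. One partner is `C/[N+:9]([O-:5])=[CH:8]/C1CC1`. N9 carries a methyl group and the formal positive charge, O5 is bonded to N9 and carries the formal negative charge, and C8 is joined to N9 by a double bond and bears the cyclopropyl ring. The other partner is `CO[CH:2]=[CH2:4]`. C2 holds the methoxy group, C4 is a methylene end, and a double bond joins the two.

Now the right side, `CO[C@@H:2]1[C@H:8](C2CC2)[N:9](C)[O:5][CH2:4]1`. We read round it from C2 to C8, on to N9, to O5, to C4 and back to C2, so a ring of five atoms has closed. Two bonds form: C8-C2 and O5-C4. C8-N9 drops to a single bond. C2-C4 drops to a single bond. The methoxy group stays on C2, the cyclopropyl ring stays on C8, and N9 is neutral in the drawing. The path we follow is the exo one.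

That leaves the path itself open, and we need two conventions for it. Charges are IAO charges and bond orders are Wiberg bond orders in the IAO basis. The level is B3LYP-D3(BJ)/def2-SVP in the gas phase, the energies are given in electronic energy and a barrier is counted from the complex of the two partners, unless something else is named.

The atoms to watch are C8 with C2 and O5 with C4, the four ends of the bonds that form. What distances separate these pairs on the climb? The point at 50% of the stretch of the path in which the bonds change has an electronic energy at B3LYP-D3(BJ)/def2-SVP in the gas phase of 26.7 kcal/mol above the complex of the two partners, with 2.20 Å for C8-C2 (bond order 0.37), 2.06 Å for O5-C4 (0.37).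

Now we turn to the top of the path. Where does the transition state lie? The transition state is reached at 54% of the stretch of the path in which the bonds change. How high is that saddle point? In the calculation it carries a 27.0 kcal/mol barrier in electronic energy above the complex of the two partners at B3LYP-D3(BJ)/def2-SVP in the gas phase. Beside it stands a 29.9 kcal/mol barrier in electronic energy above the complex of the two partners at ωB97M-V/def2-TZVP//B3LYP-D3(BJ)/def2-SVP in the gas phase.

We stay at the saddle point for one more look at the two new bonds. How far have they come there? At the transition state the two forming bonds stand, on average, at 45% of their change in bond order; under 40% counts as early and over 60% as late, so it is central; the per cent of the stretch measures something else, the place on the way. The path runs in one stage.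

On the other side of the saddle point our attention stays on the same four atoms. Where do C8-C2 and O5-C4 stand there? The point at 97% of the stretch of the path in which the bonds change has an electronic energy at B3LYP-D3(BJ)/def2-SVP in the gas phase of 0.7 kcal/mol above the complex of the two partners, with 1.69 Å for C8-C2 (bond order 0.87), 1.57 Å for O5-C4 (0.89).

From the point at 97% of that stretch the energy has 8.2 kcal/mol yet to fall to the minimum at the product end of the path. The step closes with a -7.5 kcal/mol reaction energy in electronic energy between the minima at the two ends of the path at B3LYP-D3(BJ)/def2-SVP in the gas phase.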